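Consider `C=C[N:6]=[N+:4]=[N-:9].COC(OC)[C:3]#[CH:8]>>C=C[n:6]1[n:4][n:9][cH:8][c:3]1C(OC)OC`. A vinyl group sits on N6, the azide nitrogen that carries the substituent. N4 stands in the middle of the azide, and N9 is its terminal nitrogen. On the alkyne, C3 bears a carbon with two methoxy groups, while C8 bears only a hydrogen. The step drawn here, read from left to right, is a 1,3-dipolar cycloaddition of an azide to an alkyne. As drawn, N6-C3 and N9-C8 form, so the nitrogen with the vinyl group comes to stand next to the carbon with the acetal carbon on it, in a five-membered ring of N6, N4, N9, C8 and C3.

The saddle point of this step and the minima on both sides were optimised at B3LYP-D3(BJ)/def2-SVP, in the gas phase. Every other level in this discussion is a single point on those structures. Two questions are open. How high is the barrier to this ring closure? And by how much does the number differ from level to level? The level is B3LYP-D3(BJ)/def2-SVP in the gas phase, the energies are given in electronic energy and a barrier is counted from the separated molecules, unless something else is named.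

Reaching the saddle point means crossing a barrier of 10.3 kcal/mol at B3LYP-D3(BJ)/def2-SVP in the gas phase, in electronic energy, above the separated molecules. The step as a whole carries a reaction energy of -76.2 kcal/mol at B3LYP-D3(BJ)/def2-SVP in the gas phase, in electronic energy, between the separate, relaxed molecules of the two sides.

The single points begin with the basis set of the optimisation kept and the functional changed. One such level yields a barrier of 16.7 kcal/mol at B3LYP/def2-SVP//B3LYP-D3(BJ)/def2-SVP in the gas phase, in electronic energy, above the separated molecules. For the whole step it yields a reaction energy of -69.6 kcal/mol at B3LYP/def2-SVP//B3LYP-D3(BJ)/def2-SVP in the gas phase, in electronic energy, between the separate, relaxed molecules of the two sides. With B3LYP-D3(BJ)/def2-SVP as the reference, B3LYP/def2-SVP//B3LYP-D3(BJ)/def2-SVP gives a barrier, counted from the separated molecules, that is 6.4 kcal/mol higher, in electronic energy in the gas phase.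

Next the functional of the optimisation stays and the basis set changes. This calculation arrives at a barrier of 15.2 kcal/mol at B3LYP-D3(BJ)/def2-TZVP//B3LYP-D3(BJ)/def2-SVP in the gas phase, in electronic energy, above the separated molecules, and the step as a whole then stands at a reaction energy of -67.5 kcal/mol at B3LYP-D3(BJ)/def2-TZVP//B3LYP-D3(BJ)/def2-SVP in the gas phase, in electronic energy, between the separate, relaxed molecules of the two sides. With B3LYP-D3(BJ)/def2-SVP as the reference, B3LYP-D3(BJ)/def2-TZVP//B3LYP-D3(BJ)/def2-SVP gives a barrier, counted from the separated molecules, that is 4.9 kcal/mol higher, in electronic energy in the gas phase.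

Two other functionals remain, both on that basis set. The first of them yields a barrier of 19.8 kcal/mol at M06-2X/def2-TZVP//B3LYP-D3(BJ)/def2-SVP in the gas phase, in electronic energy, above the separated molecules, with a reaction energy of -72.2 kcal/mol at M06-2X/def2-TZVP//B3LYP-D3(BJ)/def2-SVP in the gas phase, in electronic energy, between the separate, relaxed molecules of the two sides. With B3LYP-D3(BJ)/def2-SVP as the reference, M06-2X/def2-TZVP//B3LYP-D3(BJ)/def2-SVP gives a barrier, counted from the separated molecules, that is 9.5 kcal/mol higher, in electronic energy in the gas phase. The second yields a barrier of 19.4 kcal/mol at ωB97X-D/def2-TZVP//B3LYP-D3(BJ)/def2-SVP in the gas phase, in electronic energy, above the separated molecules, with a reaction energy of -74.1 kcal/mol at ωB97X-D/def2-TZVP//B3LYP-D3(BJ)/def2-SVP in the gas phase, in electronic energy, between the separate, relaxed molecules of the two sides. With B3LYP-D3(BJ)/def2-SVP as the reference, ωB97X-D/def2-TZVP//B3LYP-D3(BJ)/def2-SVP gives a barrier, counted from the separated molecules, that is 9.1 kcal/mol higher, in electronic energy in the gas phase.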